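Student: How close can somebody come to the barrier and the transition state of this ring closure from the drawn structures alone?

Let us begin with what the forecaster could see, and what not. It saw the open-chain reactant `CC(=O)/[CH:8]=[CH:1]\[CH:7]=[CH:5]/[CH:2]=[CH2:4]` and the cyclic product `CC(=O)[C@H:8]1[CH2:4][CH:2]=[CH:5][CH:7]=[CH:1]1`. It was also told which bonds change, the method, the medium, and that the path in question goes through the transition state in which the acetyl carbonyl group is s-trans to the reacting double bond beside it. It saw no energy, no length and no bond order. The drawing alone already says a good deal. C4 is the free methylene end of the chain, and C8 is the other end, the carbon that carries the acetyl group. C4-C8 forms, so a six-membered ring closes. Along the chain, C4-C2 drops to a single bond, C2-C5 rises to a double bond, C5-C7 drops to a single bond, C7-C1 rises to a double bond, and C1-C8 drops to a single bond. No bond breaks.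

Now the reasoning. The forecaster reasoned that this would be a thermal ring closure of a conjugated triene carrying six electrons. It reasoned that the acetyl group on the reacting end would polarize the chain and soften the loss of conjugation on the way up, so it expected a barrier somewhat under that of the unsubstituted triene. The forecaster thought that cyclic delocalization of the six electrons would keep the climb away from anything like the cost of splitting a bond. For the geometry, the forecaster pictured the two ends still apart compared with a full single bond, and it guessed a separation roughly midway between the distance in the reactant and the final bond. The forecaster judged that the ring carbons would be partly pyramidal and the alternation of the bonds about midway through its shift, so it expected a central transition state.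

Then comes the calculation, and I take the geometry as the starting question. At the saddle point, which has a single imaginary frequency of 489i cm-1, the optimised structure shows a C4-C8 distance of 2.34 Å at the transition state. On that separation, the forecast of 2.16 Å for C4-C8 is 0.18 Å shorter than the calculated value. For scale, the finished ring has a C4-C8 distance of 1.54 Å at the product end of the path.

How far have the bonds come at that point? A word on definitions is needed here: the bond orders are of Wiberg's kind, in the IAO basis and the charges are IAO charges, at B3LYP-D3(BJ)/def2-SVP. The new link between the chain ends has a C4-C8 bond order of 0.36 at the transition state, and C4-C8 has covered 35% of the way to its product bond order. Around the chain, the computed values are a C4-C2 bond order of 1.50, a C2-C5 bond order of 1.42 and a C5-C7 bond order of 1.42. The remaining two are a C7-C1 bond order of 1.44 and a C1-C8 bond order of 1.43. As for the course of the path, the path runs in one stage. The blind forecast that the transition state would be central does not hold: the transition state is early.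

What is left is the energy, and its convention must be fixed beforehand: the level is ωB97M-V/def2-TZVP//B3LYP-D3(BJ)/def2-SVP in the gas phase and the energies are given in electronic energy, unless something else is named; a barrier is counted from the reactant at its lowest located minimum. The closure to the ring comes with a reaction energy in electronic energy between the separate, relaxed molecules of the two sides at ωB97M-V/def2-TZVP//B3LYP-D3(BJ)/def2-SVP in the gas phase that comes to -18.4 kcal/mol. The climb to the saddle point comes out as a barrier of 30.1 kcal/mol in electronic energy above the reactant at its lowest located minimum at ωB97M-V/def2-TZVP//B3LYP-D3(BJ)/def2-SVP in the gas phase. Regarding that height, the blind forecast of 28.0 kcal/mol for the barrier in electronic energy above the reactant at its lowest located minimum at ωB97M-V/def2-TZVP//B3LYP-D3(BJ)/def2-SVP in the gas phase lies 2.1 kcal/mol under the calculated value.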